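Two bonds have to be made in `CO[C:7](=[CH2:1])/[CH:8]=[CH:6]/COC/[CH:9]=[CH:5]/F>>CO[C:7]1=[CH:8][C@H:6]2COC[C@@H:9]2[C@@H:5](F)[CH2:1]1`: C1-C5 and C6-C9. Neither end of the drawing shows a bond lost outright. C1-C7, C8-C6 and C5-C9 each drop to a single bond, and C7-C8 rises to a double bond. The step drawn here, read from left to right, is an intramolecular Diels-Alder reaction.

The atoms C1, C7, C8 and C6 make up the diene, with a methoxy group on C7. The atoms C9 and C5 carry the other carbon-carbon double bond, with fluorine on C5. A chain of a methylene group, an oxygen atom and a second methylene group already links C6 to C9. Closing C6-C9 therefore makes a five-membered ring that contains this oxygen. Closing C1-C5 completes a six-membered ring of C1, C7, C8, C6, C9 and C5. In the product the two rings share C6-C9, and the one remaining carbon-carbon double bond is C7-C8, with the methoxy group still on C7. The saddle point between these two structures has a trans ring fusion.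

This saddle point and the minima on both sides were optimised at B3LYP-D3(BJ)/def2-SVP. The levels PBE0-D3(BJ)/def2-TZVP and ωB97X-D/def2-TZVP are single points on those geometries. How high is the barrier at each level, and how far apart do the levels place it? What reaction energy belongs to each level?

For the energies that come next, unless something else is named, barriers are counted from the reactant at its lowest located minimum and given in electronic energy, in the gas phase, at B3LYP-D3(BJ)/def2-SVP. Taking the single-point levels in turn, from B3LYP-D3(BJ)/def2-SVP to PBE0-D3(BJ)/def2-TZVP//B3LYP-D3(BJ)/def2-SVP the barrier, counted from the reactant at its lowest located minimum, moves by 0.4 kcal/mol: the two values count as about the same; both barriers are in electronic energy in the gas phase. At the second single-point level, from B3LYP-D3(BJ)/def2-SVP to ωB97X-D/def2-TZVP//B3LYP-D3(BJ)/def2-SVP the barrier, counted from the reactant at its lowest located minimum, rises by 6.4 kcal/mol; both barriers are in electronic energy in the gas phase. As for the heights themselves, the barrier in electronic energy above the reactant at its lowest located minimum in the gas phase, always with the saddle point and the minima on both sides as optimised at B3LYP-D3(BJ)/def2-SVP, comes to 27.3 kcal/mol at B3LYP-D3(BJ)/def2-SVP, 26.9 kcal/mol at PBE0-D3(BJ)/def2-TZVP and 33.7 kcal/mol at ωB97X-D/def2-TZVP.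

Now the reaction energies. The closure of both rings comes with a -35.7 kcal/mol reaction energy at B3LYP-D3(BJ)/def2-SVP in the gas phase, in electronic energy, between the reactant and the product, each at its lowest located minimum. The next level returns a -42.0 kcal/mol reaction energy at PBE0-D3(BJ)/def2-TZVP//B3LYP-D3(BJ)/def2-SVP in the gas phase, in electronic energy, between the reactant and the product, each at its lowest located minimum. The remaining level returns a -38.6 kcal/mol reaction energy at ωB97X-D/def2-TZVP//B3LYP-D3(BJ)/def2-SVP in the gas phase, in electronic energy, between the reactant and the product, each at its lowest located minimum.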